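I start with the drawing. Here is the step as drawn: `CN(C)[C:7](=[S:3])[O:6][CH2:2]/[CH:1]=[CH:5]/C1CCC1>>CN(C)[C:7]([S:3][C@@H:5](C1CCC1)[CH:1]=[CH2:2])=[O:6]`.

I read the left side from the centre outward. C7 carries the dimethylamino group, a double bond to S3 and a single bond to O6. O6 is joined to the methylene carbon C2. C2 is joined to C1, and C1 is double-bonded to C5. C5 carries one hydrogen and a cyclobutyl ring.

I read the right side the same way. C7 still carries the dimethylamino group, now with a double bond to O6 and a single bond to S3. S3 is joined to C5, and C5 keeps its cyclobutyl ring. C5 is a stereocentre on this side. C1 is double-bonded to C2, a methylene end.

Now I commit to the bookkeeping. S3-C5 forms. O6-C2 breaks. C7-O6 rises to a double bond. S3-C7 drops to a single bond. C2-C1 rises to a double bond. C1-C5 drops to a single bond.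

As drawn, from left to right, this step is a [3,3] rearrangement of an O-allylic thiono compound to the S-allylic thiolo compound, drawn as one step.

S3, C7, O6, C2, C1 and C5 are the reacting atoms. At the transition state the calculation has these six atoms in a ring, and that ring is a chair.

I need energies and bond orders next, so I fix their terms. The setting, unless another is named: electronic energy, B3LYP-D3(BJ)/def2-SVP, the gas phase, with a barrier measured from the minimum at the reactant end of the path. Bond orders are Wiberg bond orders in the IAO basis and charges are IAO charges. The path has a single stage.

The bonds to watch are S3-C5 and O6-C2. Once 26% of the stretch of the path in which the bonds change lies behind, the electronic energy at B3LYP-D3(BJ)/def2-SVP in the gas phase has come to 25.0 kcal/mol above the minimum at the reactant end of the path; S3-C5 measures 2.67 Å (bond order 0.20), O6-C2 measures 1.83 Å (0.51).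

Where does the transition state lie? The transition state comes at 31% of the stretch of the path in which the bonds change.

How high is it? The calculation gives a barrier that comes to 25.5 kcal/mol above the minimum at the reactant end of the path, in electronic energy at B3LYP-D3(BJ)/def2-SVP in the gas phase. Next to it stands a barrier that comes to 30.9 kcal/mol above the minimum at the reactant end of the path, in electronic energy at ωB97M-V/def2-TZVP//B3LYP-D3(BJ)/def2-SVP in the gas phase.

How far have the two bonds come there? Early or late is judged here by the bond orders: on average the two forming and breaking bonds have come 41% of their way at the transition state (early under 40%, late over 60%), which makes it central; the place on the way, in per cent of the stretch, is a second measure.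

Do S3-C5 and O6-C2 change in one motion, or one after the other? Along the path S3-C5 lags behind O6-C2.

Which place on the path marks the midpoint of each bond? O6-C2 is half changed at 29% of the stretch of the path in which the bonds change, and S3-C5 is half changed at 49% of that stretch.

I go on with S3-C5 and O6-C2 once more. Once 77% of the stretch of the path in which the bonds change lies behind, the electronic energy at B3LYP-D3(BJ)/def2-SVP in the gas phase has come to 13.3 kcal/mol above the minimum at the reactant end of the path; S3-C5 measures 2.22 Å (bond order 0.73), O6-C2 measures 2.43 Å (0.05).

The point at 77% of that stretch is not the path's end: its energy stands 17.1 kcal/mol above the minimum at the product end of the path. For the whole step the calculation has a reaction energy of -3.8 kcal/mol between the minima at the two ends of the path, in electronic energy at B3LYP-D3(BJ)/def2-SVP in the gas phase.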